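`COC(=O)C[C:5]([CH2:7][CH2:4][CH:9]=[CH2:1])=[CH2:8]`

A: Start with the ring of six reacting atoms. Going round, it runs C1, C9, C4, C7, C5, C8 and back to C1. The molecule is `COC(=O)C[C:5]([CH2:7][CH2:4][CH:9]=[CH2:1])=[CH2:8]`. C1 and C9 are the terminal vinyl group, C4 and C7 are the two methylene carbons of the tether, and C5 and C8 are the second alkene, whose inner carbon C5 also carries the methylene group that leads to the methyl ester.

B: So five of the six links in that ring are already bonds in the drawn reactant. Which one is missing?

A: The link between the two alkene ends. C1-C8 forms, and opposite to it C4-C7 breaks. The two double bonds shift along: C1-C9 drops to a single bond and C9-C4 rises to a double bond, while C5-C8 drops to a single bond and C7-C5 rises to a double bond.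

B: And the product, `COC(=O)C[C:5](=[CH2:7])[CH2:8][CH2:1][CH:9]=[CH2:4]`, written without labels, is `C=CCCC(=C)CC(=O)OC`, the same string as the reactant. Only the labels tell the two apart. What shape does the ring of six reacting atoms take at the transition state?

A: A boat, in the optimised structure.

B: Then my questions are these. Where along the path does the transition state lie? How long are C1-C8 and C4-C7 there, and what are their bond orders? Do the bonds change in one go or in separate stages? And how high is the barrier?

A: Two conventions before any figure. On energies, what follows is electronic energy at B3LYP-D3(BJ)/def2-SVP in the gas phase wherever nothing else is named, with each barrier counted from the minimum at the reactant end of the path. On the bonds, bond orders are Wiberg bond orders in the IAO basis and charges are IAO charges.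

B: Begin near the reactant end of the stretch. Look at the gap between the alkene termini C1 and C8, and at the tether bond between C4 and C7.

A: 1% into the stretch of the path in which the bonds change, the electronic energy at B3LYP-D3(BJ)/def2-SVP in the gas phase stands at 14.8 kcal/mol above the minimum at the reactant end of the path; C1-C8 is 2.71 Å long (bond order 0.03), C4-C7 is 1.61 Å long (0.93).

B: Now go on to the top of the profile and look at the same two contacts again, one on each side of the ring.

A: 50% into that stretch the energy stands at 38.7 kcal/mol; C1-C8 is 2.16 Å long (bond order 0.44), C4-C7 is 2.17 Å long (0.43).

B: Is that point the saddle point itself?

A: Yes, the transition state comes at 50% of the stretch of the path in which the bonds change. Moreover, judged by how far the bond changes have come, the transition state is central.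

B: And my question about stages?

A: The computed path settles it: along the path the bonds change in one stage.

B: Where does each of the two sigma bonds pass its own midpoint of change?

A: For the forming one, C1-C8 is half changed at 54% of the stretch of the path in which the bonds change. For the breaking one, C4-C7 is half changed at 46% of that stretch.

B: I will leave those two values side by side. That leaves the height of the climb.

A: On the path's own surface the calculation gives a barrier of 38.7 kcal/mol in electronic energy above the minimum at the reactant end of the path at B3LYP-D3(BJ)/def2-SVP in the gas phase.

B: Was the energy also evaluated with another functional on the same geometries?

A: It was, and that single-point treatment yields a barrier of 44.4 kcal/mol in electronic energy above the minimum at the reactant end of the path at ωB97M-V/def2-TZVP//B3LYP-D3(BJ)/def2-SVP in the gas phase.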